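`C[C:5](=[O:6])[C:9](c1ccccn1)=[C:4]=[O:10].C[C:7](C(F)(F)F)=[O:2]>>C[C:5]1=[C:9](c2ccccn2)[C:4](=[O:10])[O:2][C@:7](C)(C(F)(F)F)[O:6]1`

`CC(C)[C:9]([C:5](C)=[O:6])=[C:4]=[O:10].C[C:7](C(F)(F)F)=[O:2]>>CC(C)[C:9]1=[C:5](C)[O:6][C@@:7](C)(C(F)(F)F)[O:2][C:4]1=[O:10]`

Taken from left to right as drawn, each of the two reactions is a [4+2] cycloaddition of an alpha-oxoketene with a carbonyl compound to a 1,3-dioxin-4-one.

Same in both reactions: the ketone on the left-hand side, with a methyl and a trifluoromethyl group on its carbonyl carbon C7, and O2 as its carbonyl oxygen. Its partner, in the 2-pyridyl member and in the isopropyl member alike, is an alpha-oxoketene. There C9 carries the varied group and an acetyl unit, whose carbonyl is C5 and O6. C9 is also double-bonded to the ketene carbon C4, which is double-bonded to O10. The right-hand side of each member is one molecule, with a six-membered ring running O6, C7, O2, C4, C9, C5.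

New on the right are two bonds, O6-C7 and C4-O2, and these close the ring. No pair of bonded atoms comes apart. O6-C5 drops to a single bond, C9-C4 drops to a single bond, C7-O2 drops to a single bond, and C5-C9 rises to a double bond.

The changed group is the one on C9: in the 2-pyridyl member a pyridine ring, bound through the ring carbon next to the ring nitrogen, and in the isopropyl member an isopropyl group, bound through its central carbon. It stands on C9 on both sides, so it sits on an atom whose bonds change: C5-C9 and C9-C4 both start there. C9 is in neither new bond. C4, an end of a new bond, is next to C9. O6 and O2 are two bonds from C9, and C7 is three bonds off.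

Two reaction energies within 1.0 kcal/mol of each other are too close to call; otherwise the more negative one is named as the lower; the same structures, those optimised at B3LYP-D3(BJ)/def2-SVP, are used at both levels; what is compared throughout is the electronic reaction energy in the gas phase; a reaction energy is, for both members, the difference between the separate, relaxed molecules of the two sides, left-hand side subtracted from right-hand side.

The 2-pyridyl member has a reaction energy of -30.3 kcal/mol at M06-2X/def2-TZVP, the isopropyl member one of -31.2 kcal/mol; with a difference of 0.9 kcal/mol no lower member is named.

The reaction energies at ωB97M-V/def2-TZVP are -28.7 kcal/mol (the 2-pyridyl member) and -30.3 kcal/mol (the isopropyl member): a difference of 1.6 kcal/mol, and the isopropyl member lies lower.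

Subtracting the 2-pyridyl member's reaction energy from the isopropyl member's gives the energy of a formal exchange: the isopropyl member's reaction forwards, the 2-pyridyl member's backwards.

Putting ωB97M-V/def2-TZVP in place of M06-2X/def2-TZVP shifts the 2-pyridyl member's reaction energy by +1.6 kcal/mol and the isopropyl member's by +0.9 kcal/mol; the difference between the two changes by 0.7 kcal/mol, from -0.9 kcal/mol to -1.6 kcal/mol.

For 828 counted pairs from 470 reactions of the class, this change of level shifts a reaction energy by 1.9 kcal/mol and the difference within a pair by 0.3 kcal/mol, median sizes; in eight pairs out of ten the difference changes by at most 0.5 kcal/mol; of 571 pairs with a lower member at M06-2X/def2-TZVP, that member is still the lower at ωB97M-V/def2-TZVP in 531, the other one in none, and the call is too close in 40; the pairs counted for the class include this pair.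

On a further pair from this class, the difference at ωB97M-V/def2-TZVP can be put equal to the one at M06-2X/def2-TZVP, a rule that is off by 0.5 kcal/mol or less eight times out of ten; of the 571 ranked pairs the ranking survives in 531; a difference changes by 0.3 kcal/mol in the median, a reaction energy on its own shifts by 1.9 kcal/mol: at least twice as much; the accuracy of either level is not what these counts test.

The rule, applied to this pair, misses by 0.7 kcal/mol, outside the 0.5 kcal/mol allowed; and a ranking is possible at ωB97M-V/def2-TZVP (the isopropyl member lower) but not at M06-2X/def2-TZVP.

How often such an estimate holds was counted on some computed cases of the class; for further cases it may hold less often.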